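How does this reaction run, bond by bond, and where on its path does the transition state lie?

Good question; let us take it from the reactant end, with the two molecules as drawn and every bond still in its starting place: `C[O:2][CH:8](C)[CH3:6].[H]/[N:1]=[CH:5]\N>>C[CH:8]=[CH2:6].C[O:2][CH:5](N)[NH2:1]`. Read the left side slowly. There stands an ether: O2 carries a methyl group and is joined to C8, and C8 carries another methyl group and C6, a carbon with three hydrogens, one of them named H6. Its partner has a double bond between N1 and C5; N1 carries one hydrogen, and C5 carries one hydrogen and an amino group.

Now read the right side. C8 and C6 are joined by a double bond in the alkene, O2 is bonded to C5, and the former H6 is bonded to N1. So two bonds form, H6-N1 and O2-C5, and two break, C6-H6 and C8-O2. C8-C6 rises to a double bond, and C5-N1 drops to a single bond. Both H6 and O2 leave the ether for the other molecule, each landing on one end of the C5-N1 bond. At the transition state the reacting atoms O2, C8, C6, H6, N1 and C5 form a ring of six atoms.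

That leaves three things open. How high is the climb? Where on the path does the transition state lie? And do the four bonds that form and break change together, or one after the other?

We need two conventions to follow the path. Energies are given in electronic energy at B3LYP-D3(BJ)/def2-SVP in the gas phase, unless something else is named, and a barrier is counted from the complex of the two partners. Also, by bond order is meant the Wiberg bond order in the IAO basis, by charge the IAO charge.

Keep your eye on H6, with C6 on one side and N1 on the other, and on O2, with C8 on one side and C5 on the other. 26% into the stretch of the path in which the bonds change, the electronic energy at B3LYP-D3(BJ)/def2-SVP in the gas phase stands at 38.8 kcal/mol above the complex of the two partners; H6-N1 is 1.63 Å long (bond order 0.14), O2-C5 is 2.30 Å long (0.07), C6-H6 is 1.11 Å long (0.78), C8-O2 is 1.79 Å long (0.74).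

Now move on to the top of the climb and read the same four bonds there. 41% into that stretch the energy stands at 56.7 kcal/mol; H6-N1 is 1.17 Å long (bond order 0.59), O2-C5 is 2.24 Å long (0.17), C6-H6 is 1.59 Å long (0.29), C8-O2 is 1.91 Å long (0.45).

Where does that put the transition state? The transition state lies at 41% of the stretch of the path in which the bonds change, and judged by how far the bond changes have come, the transition state is central.

How high is that summit? The climb comes out as a 56.7 kcal/mol barrier in electronic energy above the complex of the two partners at B3LYP-D3(BJ)/def2-SVP in the gas phase. Beside it stands a 62.8 kcal/mol barrier in electronic energy above the complex of the two partners at ωB97M-V/def2-TZVP//B3LYP-D3(BJ)/def2-SVP in the gas phase.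

Now the sequence of the bond changes, with the new bond to C5 as the yardstick. Along the path H6-N1 changes before O2-C5, and along the path C8-O2 changes before O2-C5. What about the bonds that H6 and O2 leave and the bond that H6 makes? Along the path C6-H6 and H6-N1 change together, and along the path H6-N1 and C8-O2 change together. For the path as a whole, the path runs in one stage.

Then pass over the summit and read the same four bonds again on the other side. 99% into the stretch of the path in which the bonds change, the electronic energy at B3LYP-D3(BJ)/def2-SVP in the gas phase stands at 24.9 kcal/mol above the complex of the two partners; H6-N1 is 1.02 Å long (bond order 0.88), O2-C5 is 1.61 Å long (0.74), C6-H6 is 2.09 Å long (0.03), C8-O2 is 2.46 Å long (0.04). The point at 99% of that stretch is not the path's end: its energy stands 13.2 kcal/mol above the minimum at the product end of the path. The calculation gives a reaction energy of 11.7 kcal/mol in electronic energy between the minima at the two ends of the path at B3LYP-D3(BJ)/def2-SVP in the gas phase.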